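`C[C:3]1=[C:11](Br)[C@@H:10]2[O:5][C:7](=O)[C@@:9]1(Cl)[CH:6]=[CH:8]2>>O=[C:7]=[O:5].C[c:3]1[c:9](Cl)[cH:6][cH:8][cH:10][c:11]1Br`

`C[C:3]1=[C:11](c2ccccc2)[C@H:10]2[O:5][C:7](=O)[C@:9]1(Cl)[CH:6]=[CH:8]2>>O=[C:7]=[O:5].C[c:3]1[c:9](Cl)[cH:6][cH:8][cH:10][c:11]1-c1ccccc1`

The pair shown is made of two reactions of a single class: from left to right as drawn, a retro-Diels-Alder loss of carbon dioxide from the bicyclic adduct of a 2-pyrone and an alkyne each time.

One group is swapped between the two structures: the bromo member has a bromine atom on C11, and the phenyl member has a phenyl ring on that same carbon. On the left of each reaction stands a single molecule, the bicyclic adduct. Its six-membered carbon ring runs C3, C11, C10, C8, C6, C9, with double bonds at C3-C11 and C6-C8, and a bridge of O5 and C7 spans C9 and C10. C7 also carries a carbonyl oxygen. On the right stand two molecules: carbon dioxide, built from C7, O5 and that carbonyl oxygen, and a benzene ring made of the same six carbons, with a methyl group on C3 and chlorine on C9. In both members two bonds break, C9-C7 and C10-O5. No two atoms are joined on the right that were not joined on the left. O5-C7 rises to a double bond. C9-C6, C9-C3, C8-C10 and C10-C11 gain double-bond character in the benzene ring, and C3-C11 and C6-C8, drawn double on the left, are ordinary bonds of that ring on the right. The changed group stands on C11 on both sides. That carbon is an end of C3-C11 and of C10-C11, and it is next to C10, an end of the broken C10-O5 bond. The group is two bonds away from C9, an end of the broken C9-C7 bond. On the right it sits on the ring between C3 and C10.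

Lower means further towards the negative; at 1.0 kcal/mol or less apart, two reaction energies are too close to call; the four reaction energies are computed at B3LYP-D3(BJ)/def2-SVP for the gas phase; the same structures, optimised at B3LYP-D3(BJ)/def2-SVP, are used for both kinds of energy, and the harmonic frequencies come from that level; for both members the reaction energy is taken between the separate, relaxed molecules of the two sides, right-hand side less left-hand side; in the free energies the temperature is 298.15 K and each molecule is an ideal gas at 1 atm; where one molecule becomes two, vibration is traded for the free motion of a further molecule, and the entropy so gained puts the reaction energy in free energy below the electronic one. In electronic energy the reaction energy of the bromo member is -49.9 kcal/mol and that of the phenyl member -47.4 kcal/mol: a difference of 2.5 kcal/mol, and the bromo member lies lower. The bromo member has a reaction energy of -63.5 kcal/mol in free energy, the phenyl member one of -61.0 kcal/mol; the difference comes to 2.5 kcal/mol, and the lower value belongs to the bromo member. The difference, the phenyl member's reaction energy less the bromo member's, is itself a reaction energy: that of a formal exchange, the phenyl member's reaction run forwards and the bromo member's run backwards. Between electronic energy and free energy the shifts in reaction energy are -13.6 kcal/mol for the bromo member, -13.6 kcal/mol for the phenyl member: the difference stays at +2.5 kcal/mol, the same to the tenth. Within the class (326 counted pairs from 245 reactions), 0.4 kcal/mol is the median size of a difference's change, 13.4 kcal/mol that of a reaction energy's shift; in eight pairs out of ten the change is 0.8 kcal/mol or less; a lower member is named in electronic energy in 247 pairs; in free energy that member stays lower in 213, gives way in none, and the call is too close in 34; that count includes this pair. On a further pair from this class, the difference in free energy can be put equal to the one in electronic energy, a rule that is off by 0.8 kcal/mol or less eight times out of ten; the lower member stays the lower in 213 of 247 pairs that can be ranked; for a single reaction energy the median shift is 13.4 kcal/mol, two times the difference's 0.4 kcal/mol or more; whether the harmonic treatment is right in itself, these counts do not say. In this pair the difference is the same to the tenth at both settings, within the rule's 0.8 kcal/mol; in electronic energy as in free energy, the lower reaction energy belongs to the bromo member.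

How often such an estimate holds was counted on some computed cases of the class; for further cases it may hold less often.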